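The first thought on seeing the structures goes to what the arrow asks for: `COC[NH2+:4][BH3-:8].C1C[C:6](=[O:9])CCO1>>COC[NH:4][BH2:8].C1C[CH:6]([OH:9])CCO1`. As drawn, from left to right, this step is a transfer of two hydrogens from an amine borane to a carbonyl group. Partner A is `[BH3-:8][NH2+:4]COC`, which bears H4, N4, H8 and B8, and partner B is `[O:9]=[C:6]1CCOCC1`, which bears C6 and O9. In the drawing, N4 carries a formal plus charge, B8 carries a formal minus charge, and N4 also bears a methoxymethyl group. Partner B is a six-membered ring with one ether oxygen and a ketone carbonyl group. Of the drawn bonds, H4-N4 and B8-H8 break, H4-O9 and H8-C6 form, and C6-O9 drops to a single bond.

The forecaster reasoned that B8-H8 was polarised toward H8 and that C6 was the electrophilic end of the carbonyl group. It expected B8-H8 to be substantially stretched at the saddle point. The forecaster reasoned that N4 would keep H4 until negative charge had gathered on O9. The forecaster concluded that the H4-O9 distance would stay somewhat longer than the B8-H8 distance. The forecaster thought that the methoxymethyl group would make H4 more acidic and would slightly reduce the hydridic character at B8. The alkyl carbons on both sides of C6 should make the carbonyl group a bit less electrophilic than an aldehyde and should push the barrier upward. A neutral uncatalysed transfer was expected to need a barrier of its own guessed height. The forecaster expected a transition state balanced between the two ends of the path.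

The saddle point in the calculation has a single imaginary frequency of 748i cm-1. The path runs in one stage. Of the stretching of the four forming and breaking bonds in the imaginary mode, H8-C6 makes up 45%.

Now the hydrogen bound for oxygen. The oxygen end of this transfer shows H4-O9 at 1.36 Å at the transition state, on a path that ends with H4-O9 at 0.97 Å at the product end of the path. The blind forecast of 1.45 Å for H4-O9 at the transition state came out 0.09 Å too long, which counts as a hit. The nitrogen side of the same hydrogen runs from H4-N4 at 1.03 Å at the reactant end of the path to H4-N4 at 1.14 Å at the transition state. Along the path H4-O9 and H4-N4 change together.

The hydrogen on boron comes next. Its bond to boron starts with B8-H8 at 1.23 Å at the reactant end of the path and stands, in the optimised structure, with B8-H8 at 1.35 Å at the transition state. The forecast of 1.40 Å for B8-H8 came out 0.05 Å too long, which counts as a hit. On the carbon side the saddle point has H8-C6 at 1.43 Å, and the path closes with H8-C6 at 1.11 Å at the product end of the path.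

How far have the bonds come? For this question and for the charges, the charges are IAO charges and the bond orders are of Wiberg's kind, in the IAO basis, at B3LYP-D3(BJ)/def2-SVP. The bond order of H4-O9 at the transition state, 0.29, is smaller than that of H8-C6, 0.38. The bond order of H4-N4 at the transition state, 0.59, and that of B8-H8, 0.56, are about the same. The link between carbon and oxygen has a C6-O9 bond order of 1.36 at the transition state, and the link between boron and nitrogen has a B8-N4 bond order of 0.90. H4-O9 stands at 30% of its change in bond order, and H4-O9 and H4-N4 are about equally far along at the transition state. B8-H8 stands at 43% of its change in bond order at the transition state, and H8-C6 stands at 41% of its change in bond order. On average the four forming and breaking bonds stand at 36% of their change in bond order. The blind forecast that the transition state would be central does not hold: this is an early transition state.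

Charge moves between the partners along this stretch of the path. At the carbonyl oxygen the path starts from -0.43 e on O9 at the reactant end of the path and passes through -0.55 e on O9 at the transition state. At boron it starts from -0.36 e on B8 at the reactant end of the path and passes through -0.20 e on B8 at the transition state. Partner A has given up 0.23 e of charge at the transition state, and partner B has taken up 0.23 e of charge at the transition state. Between the frontier orbitals, the gap from the HOMO of partner A to the LUMO of partner B at B3LYP-D3(BJ)/def2-SVP, 6.5 eV, is smaller than the gap from the HOMO of partner B to the LUMO of partner A at B3LYP-D3(BJ)/def2-SVP, 7.4 eV.

Energies enter at this point, and what follows is electronic energy at ωB97M-V/def2-TZVP on geometries from B3LYP-D3(BJ)/def2-SVP in the gas phase, with each barrier counted from the complex of the two partners, wherever nothing else is named. The electronic distortion energy of partner B at B3LYP-D3(BJ)/def2-SVP in the gas phase, 15.1 kcal/mol, is smaller than that of partner A, 19.5 kcal/mol. The same saddle point also has an electronic interaction energy of -32.7 kcal/mol between the two distorted partners at the transition state at B3LYP-D3(BJ)/def2-SVP in the gas phase. Over the whole step the computed result is a reaction energy that comes to -16.5 kcal/mol in electronic energy between the minima at the two ends of the path at ωB97M-V/def2-TZVP//B3LYP-D3(BJ)/def2-SVP in the gas phase. For the height of the saddle point, the calculation gives a 15.6 kcal/mol barrier in electronic energy above the complex of the two partners at ωB97M-V/def2-TZVP//B3LYP-D3(BJ)/def2-SVP in the gas phase. The blind forecast of 24.0 kcal/mol for the barrier in electronic energy above the complex of the two partners at ωB97M-V/def2-TZVP//B3LYP-D3(BJ)/def2-SVP in the gas phase came out 8.4 kcal/mol too high.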